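Let us start with what our forecaster has in front of it: the structures, the bonds that change, the level and the medium. It has no number from the calculation. We draw the step on the board: `FC(F)(F)c1cccc([C@H:9]([CH2:3][CH:2]=[CH2:7])[CH:1]=[CH2:5])c1>>FC(F)(F)c1cccc(/[CH:9]=[CH:1]\[CH2:5][CH2:7][CH:2]=[CH2:3])c1`. Reading along the chain, C7 is double-bonded to C2, C2 is joined to C3, C3 to C9, C9 to C1, and C1 is double-bonded to C5. C9 also carries the aryl ring, and the trifluoromethyl group sits on that ring. C3-C9 breaks, and C7-C5 forms between the two ends of the chain. C2-C3 and C9-C1 rise to double bonds, while C7-C2 and C1-C5 drop to single bonds.

The step drawn here, read from left to right, is a Cope rearrangement.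

The forecaster pictured a boat-shaped ring of six atoms at the saddle point. The forecaster reasoned that the boat would suffer from eclipsing and from poor overlap between the two allyl fragments at their central carbons. The forecaster expected the boat to sit well above the chair alternative. The forecaster reasoned that C9 would carry partial radical character at the saddle point. The aryl ring should delocalize that character, and the forecaster judged that this would ease the barrier. The forecaster concluded that the barrier would be that of a boat eased by the aryl ring. The forecaster inferred that the aryl ring would also loosen C3-C9 relative to C7-C5. The breaking C3-C9 should stretch somewhat past the forming C7-C5. The forecaster concluded that a pericyclic step with two bond changes of comparable size would be central.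

Now we go to the calculation, and we take the two bonds on the board one at a time. For the bond that breaks, the optimised structures have C3-C9 at 1.55 Å at the reactant end of the path and C3-C9 at 2.31 Å at the transition state. The forecast of 2.25 Å for C3-C9 came out 0.06 Å too short, which counts as a hit. The bond that forms comes out with C7-C5 at 1.55 Å at the product end of the path and C7-C5 at 2.35 Å at the transition state. The forecast of 2.10 Å for C7-C5 came out 0.25 Å too short. Side by side, C3-C9 at the transition state, 2.31 Å, is shorter than C7-C5, 2.35 Å.

Next we ask how far each bond has come, and here by bond order is meant the Wiberg bond order in the IAO basis, by charge the IAO charge, at B3LYP-D3(BJ)/def2-SVP. The two bonds we have just measured carry a C7-C5 bond order of 0.32 at the transition state and a C3-C9 bond order of 0.35. The old double bonds carry a C7-C2 bond order of 1.51 and a C1-C5 bond order of 1.54. The new double bonds carry a C2-C3 bond order of 1.47 and a C9-C1 bond order of 1.39. Against their full change, C7-C5 stands at 32% of its change in bond order, and C3-C9 stands at 64% of its change in bond order. On average the two forming and breaking bonds stand at 48% of their change in bond order. The blind forecast that the transition state would be central holds: the saddle point is central. At the transition state, C7-C5 is less advanced than C3-C9. As for the sequence, along the path C3-C9 changes before C7-C5. The calculation also has a synchronicity of 0.66 at the transition state. The path has a single stage.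

That leaves the energies on our board. The level is M06-2X/def2-TZVP//B3LYP-D3(BJ)/def2-SVP in the gas phase, the energies are given in electronic energy and a barrier is counted from the minimum at the reactant end of the path, unless something else is named. This step's numbers are for its boat transition state. The two ends of the path are related by a reaction energy that comes to -0.9 kcal/mol between the minima at the two ends of the path, in electronic energy at M06-2X/def2-TZVP//B3LYP-D3(BJ)/def2-SVP in the gas phase. The climb to the saddle point comes out as a 44.2 kcal/mol barrier above the minimum at the reactant end of the path, in electronic energy at M06-2X/def2-TZVP//B3LYP-D3(BJ)/def2-SVP in the gas phase. The blind forecast of 37.0 kcal/mol for the barrier in electronic energy above the minimum at the reactant end of the path at M06-2X/def2-TZVP//B3LYP-D3(BJ)/def2-SVP in the gas phase came out 7.2 kcal/mol too low.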